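`C[C:8](=[CH2:2])[C:9](O)(O)[NH:1]C`

A: What stays the same comes before anything else. In both reactants N1 is bonded to C9, the carbon that carries two hydroxyl groups, and C9 is bonded to C8, which holds a double bond to the methylene carbon C2. In both products N1 sits on C2. Take the methyl member, `C[C:8](=[CH2:2])[C:9](O)(O)[NH:1]C>>C[C:8]([CH2:2][NH:1]C)=[C:9](O)O`, beside the hydrogen member, `C[NH:1][C:9](O)(O)[CH:8]=[CH2:2]>>C[NH:1][CH2:2][CH:8]=[C:9](O)O`.

B: Name the bonds, please.

A: C2-N1 forms. N1-C9 breaks. C2-C8 drops to a single bond, and C9-C8 rises to a double bond. The reacting atoms N1, C2, C8 and C9 form a ring of four atoms at the transition state.

B: And the one change?

A: The group on C8: a methyl group in `[CH2:2]=[C:8](C)[C:9](O)(O)[NH:1]C`, a hydrogen in `[CH2:2]=[CH:8][C:9](O)(O)[NH:1]C`. C8 is bonded to N1 in neither reactant nor product. It is the neighbour of both C2 and C9, the two carbons between which the nitrogen changes place, and both of its own ring bonds change order.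

B: Then the open questions. How high is the barrier in each member? Which of the two bonds to nitrogen has come further at the saddle point? Do the distances differ between the members? Where does each reaction finish in energy?

A: A convention before any energy: unless something else is named, an energy here is an electronic energy at B3LYP-D3/TZVP in the gas phase, and a barrier is counted from the reactant as the data set optimised it on its own. The energies are the RGD1 data set's own, at B3LYP-D3/TZVP; the set assigned each saddle point to its reaction with a trained classifier and reports no path followed from any of them at a DFT level; bond orders and charges are ours, at B3LYP-D3(BJ)/def2-SVP on the data set's geometries.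

B: The barrier, then.

A: The calculation gives this much for the substituent: from the hydrogen member to the methyl member the barrier in electronic energy at B3LYP-D3/TZVP in the gas phase (above the reactant as the data set optimised it on its own) goes up by 4.4 kcal/mol, from 68.7 kcal/mol to 73.1 kcal/mol.

B: Now the saddle points. What do you mean by bond order?

A: Here by bond order is meant the Wiberg bond order in the IAO basis, at B3LYP-D3(BJ)/def2-SVP on the data set's geometries. C2 is one neighbour of the substituted carbon, and the bond it makes to nitrogen is the one I ask about. For the methyl case the calculation finds that at the transition state of the methyl member, C2-N1 is further along than N1-C9.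

B: And with hydrogen on C8?

A: In the same way, C2-N1 is further along than N1-C9 at the transition state of the hydrogen member.

B: What about the lengths of the two bonds to nitrogen?

A: In the calculated geometry, N1-C9 at the transition state of the methyl member, 1.68 Å, is shorter than C2-N1, 1.77 Å. Beside it, N1-C9 at the transition state of the hydrogen member, 1.68 Å, is shorter than C2-N1, 1.78 Å.

B: Set the two members side by side.

A: According to the calculation, the two members are about the same in the C2-N1 distance, the N1-C9 distance, the share of its change in bond order that C2-N1 has made and the share of its change in bond order that N1-C9 has made, all at the transition state. On the position of the saddle point, the transition state is central in both members.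

B: That leaves the product side.

A: There the calculation finds that the reaction energy in electronic energy at B3LYP-D3/TZVP in the gas phase (between the molecules of the two sides, each as the data set optimised it on its own) for the hydrogen member, -5.7 kcal/mol, is lower than that for the methyl member, -4.0 kcal/mol.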